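The forecaster could see the structures and which bonds change. It could see no number from the calculation.

What do the structures show? The step as drawn is `c1ccccc1N(C(=O)OC[C@H]1CC[C@@H](CC1)COCC(O)=O)[c:9]1[cH:2][cH:4]c(F)c(Cl)c1.[CH3:1]>>O(CC(=O)O)C[C@H]1CC[C@@H](CC1)COC(=O)N(c1ccccc1)[C:9]1[C@H:2]([CH3:1])[CH:4]C(F)=C(C=1)Cl`. As drawn, the step is an attack of a small carbon radical at a ring carbon of a six-membered aromatic ring. In the substrate, C2 is a ring carbon bearing hydrogen. It lies between C4 and C9, and C9 bears the carbamate nitrogen. The ring also carries a chlorine and a fluorine. C1 is the carbon of the methyl radical. C2-C1 forms, and no bond breaks as drawn. In the product, C2-C4 and C9-C2 are drawn as single bonds, and C2 has become a saturated ring carbon.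

How high should the barrier be? The forecaster reasoned that the step should be exothermic but should still pay for the lost aromatic stabilization. It judged that the nitrogen on C9 would hinder the attack only mildly. It expected the unpaired electron to spread over C9, C4 and the chlorine-bearing carbon. The nitrogen and the chlorine should both stabilize that developing radical, so the barrier should fall a little. The forecaster thought the halogens would also suit a slightly nucleophilic methyl radical. Weak dispersion attraction to the large substrate could lower the barrier slightly further.

How long should the forming bond be? The forecaster expected an early transition state from a fairly exothermic step. It reasoned that C2-C1 should remain long there, far from a finished single bond.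

What does the calculation give for the energy? From here on, gas-phase electronic energy is meant, measured from the isolated molecules. Structures and energies were computed with OrbMol v2, a neural network potential. The step comes with a -20.2 kcal/mol reaction energy between the isolated, relaxed molecules of both sides. The addition faces a barrier of 6.3 kcal/mol. The blind guess of 7.0 kcal/mol for the barrier lies 0.7 kcal/mol over the calculated value. One initial conformer underlies the barrier.

What happens to the two ring bonds at C2? The reactant has C2-C4 measuring 1.39 Å in the path's first minimum and C9-C2 measuring 1.39 Å at the path's reactant end. The saddle point has C2-C4 at 1.41 Å at the saddle and C9-C2 measuring 1.41 Å in the transition structure. The product has a C2-C4 separation of 1.50 Å at the product end and C9-C2 measuring 1.50 Å at the path's product end.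

And the new bond? The product has C2-C1 of length 1.54 Å at the path's end. The saddle point has a C2-C1 separation of 2.19 Å at the saddle. The forecast of 2.30 Å for C2-C1 is 0.11 Å longer than the calculated value. The potential imitates ωB97M-V/def2-TZVPD. The energy of the separated reactants was raised by four tenths of a kcal/mol, a correction fitted to DFT on steps of this kind.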